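A: Start with the groups on `CO[C:7]([O:6][C@H:8](c1cccc(F)c1)[CH:4]=[CH2:3])=[CH2:5]`. C7 carries a methoxy group beside O6 and the methylene end C5, while C8 carries a fluorophenyl ring beside O6 and C4, and C4 is doubly bonded to C3.

B: And the whole step?

A: As drawn it runs `CO[C:7]([O:6][C@H:8](c1cccc(F)c1)[CH:4]=[CH2:3])=[CH2:5]>>CO[C:7](=[O:6])[CH2:5][CH2:3]/[CH:4]=[CH:8]/c1cccc(F)c1`. The step drawn here, read from left to right, is a Claisen-type [3,3]-sigmatropic rearrangement of an allyl vinyl or allyl aryl ether, sulfide or amine.

B: Which bonds change?

A: C5-C3 forms and O6-C8 breaks. C7-O6 rises to a double bond, C5-C7 drops to a single bond, C8-C4 rises to a double bond and C4-C3 drops to a single bond. The reacting atoms form a ring of six atoms at the transition state, a chair.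

B: What would one expect for the height of the barrier from these groups alone?

A: The forecaster reasoned from a plain allyl vinyl ether and expected two features to lower its barrier. The methoxy group on C7 should donate into the forming carbonyl and should weaken O6-C8 in the transition state. The aryl group on C8 should stabilise the partial positive and radical character developing there. The forecaster judged that the meta fluorine would change little.

B: And the energy of the whole step?

A: The forecaster reasoned that a carbonyl would replace a carbon-carbon double bond. It expected a further gain from the ketene acetal becoming a methyl ester. It also expected one from the new alkene being conjugated with the fluorophenyl ring.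

B: How high does the calculation put the barrier, then?

A: Unless something else is named, an energy here is an electronic energy at ωB97M-V/def2-TZVP on geometries from B3LYP-D3(BJ)/def2-SVP in the gas phase and a barrier is counted from the reactant at its lowest located minimum. The saddle point has a 23.0 kcal/mol barrier above the reactant at its lowest located minimum, in electronic energy at ωB97M-V/def2-TZVP//B3LYP-D3(BJ)/def2-SVP in the gas phase. The blind forecast of 23.0 kcal/mol for the barrier in electronic energy above the reactant at its lowest located minimum at ωB97M-V/def2-TZVP//B3LYP-D3(BJ)/def2-SVP in the gas phase proved exactly right, which counts as a hit.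

B: Is there a second place to count from?

A: Yes, the path itself offers one, with a 19.5 kcal/mol barrier above the minimum at the reactant end of the path, in electronic energy at ωB97M-V/def2-TZVP//B3LYP-D3(BJ)/def2-SVP in the gas phase.

B: Now keep the geometries and vary the method.

A: The barrier in electronic energy above the reactant at its lowest located minimum in the gas phase, always with the saddle point and the minima on both sides as optimised at B3LYP-D3(BJ)/def2-SVP, comes to 17.7 kcal/mol at B3LYP-D3(BJ)/def2-SVP, 15.6 kcal/mol at B3LYP-D3(BJ)/6-31G(d), 15.6 kcal/mol at B3LYP-D3(BJ)/def2-TZVP, 20.8 kcal/mol at PBE0-D3(BJ)/def2-SVP and 23.0 kcal/mol at ωB97M-V/def2-TZVP.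

B: And each shift against the level of the geometry?

A: In electronic energy in the gas phase, the change from B3LYP-D3(BJ)/def2-SVP to B3LYP-D3(BJ)/6-31G(d)//B3LYP-D3(BJ)/def2-SVP lowers the barrier, counted from the reactant at its lowest located minimum, by 2.1 kcal/mol. The larger basis set gives the same figure: in electronic energy in the gas phase, the change from B3LYP-D3(BJ)/def2-SVP to B3LYP-D3(BJ)/def2-TZVP//B3LYP-D3(BJ)/def2-SVP lowers the barrier, counted from the reactant at its lowest located minimum, by 2.1 kcal/mol. The other functional goes the opposite way: in electronic energy in the gas phase, the change from B3LYP-D3(BJ)/def2-SVP to PBE0-D3(BJ)/def2-SVP//B3LYP-D3(BJ)/def2-SVP raises the barrier, counted from the reactant at its lowest located minimum, by 3.1 kcal/mol.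

B: Does a continuum medium move it?

A: The barrier, counted from the reactant at its lowest located minimum, falls by 1.3 kcal/mol on the way from the gas phase into a conductor-like polarizable continuum model of acetonitrile, at B3LYP-D3(BJ)/def2-SVP, in electronic energy. The barrier, counted from the reactant at its lowest located minimum, falls by 1.2 kcal/mol on the way from the gas phase into the SMD (solvation model based on density) continuum model of acetonitrile, at B3LYP-D3(BJ)/def2-SVP, in electronic energy.

B: And the second solvent?

A: The barrier, counted from the reactant at its lowest located minimum, moves by 0.7 kcal/mol on the way from the gas phase into a conductor-like polarizable continuum model of toluene, at B3LYP-D3(BJ)/def2-SVP, in electronic energy: the two values count as about the same. The barrier, counted from the reactant at its lowest located minimum, moves by 0.8 kcal/mol on the way from the gas phase into the SMD (solvation model based on density) continuum model of toluene, at B3LYP-D3(BJ)/def2-SVP, in electronic energy: the two values count as about the same.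

B: Where does the step lead?

A: The path ends with a reaction energy that comes to -40.8 kcal/mol between the minima at the two ends of the path, in electronic energy at ωB97M-V/def2-TZVP//B3LYP-D3(BJ)/def2-SVP in the gas phase. The path also shows a reaction energy that comes to -42.1 kcal/mol between the minima at the two ends of the path, in electronic energy at B3LYP-D3(BJ)/def2-SVP in the gas phase. The step has a reaction energy that comes to -38.1 kcal/mol between the reactant and the product, each at its lowest located minimum, in electronic energy at ωB97M-V/def2-TZVP//B3LYP-D3(BJ)/def2-SVP in the gas phase. The blind forecast of -28.0 kcal/mol for the reaction energy in electronic energy between the reactant and the product, each at its lowest located minimum at ωB97M-V/def2-TZVP//B3LYP-D3(BJ)/def2-SVP in the gas phase proved 10.1 kcal/mol too high.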